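What can someone see who has only the structures, and what stays hidden? The drawing gives the atoms, how they are joined and which bonds change. It gives no energy, no distance and no charge. The step as drawn is `COC(=O)[C@H]1[C@H](C(C)=O)[C@@:5]2(C)[N:3]=[CH:7][C@@H:6]1[N:4]=[N:2]2>>COC(=O)[C@H]1[C@H](C(C)=O)[C:5](C)=[N:3][CH:7]=[CH:6]1.[N:4]#[N:2]`. The step drawn here, read from left to right, is a retro-Diels-Alder loss of dinitrogen from the bicyclic adduct of an azine and an alkene.

What does the drawing settle? In the reactant, N2 and N4 are doubly bonded to each other and bridge C5 and C6. C5 carries a methyl group and is bonded to N3 and to the ring carbon that bears the acetyl group. C6 carries a hydrogen and is bonded to C7 and to the ring carbon that bears the ester group. C5-N2 and N4-C6 break, and N2 and N4 leave as dinitrogen. C5-N3 rises to a double bond, C6-C7 rises to a double bond, and C7-N3 drops to a single bond. The ring that remains in `COC(=O)[C@@H]1C=CN=C(C)[C@H]1C(C)=O` has six members.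

The forecaster reasoned from these structures alone. The forecaster expected a large driving force. A bridged bicycle should relax to a six-membered ring, and a very stable triple bond should form in the leaving molecule. The forecaster concluded that the transition state would be early. The two breaking bonds were thought to differ. The methyl group and the lone pair on N3 should help C5 as C5-N2 lengthens. The double bond at C7 should help C6 to a lesser degree. The forecaster expected C5-N2 to be stretched further than N4-C6 at the transition state. Set against a plain saturated bicyclic azoalkane, the nitrogen in the ring and the conjugation gained in the product should lower the barrier. The forecaster guessed a figure for the barrier and one for each of the two bonds.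

What has to be known next is the energy, and for that the terms must be fixed. What follows is electronic energy at ωB97M-V/def2-TZVP on geometries from B3LYP-D3(BJ)/def2-SVP in the gas phase wherever nothing else is named, with each barrier counted from the minimum at the reactant end of the path. How much does the step release? The calculation puts the step at a reaction energy in electronic energy between the minima at the two ends of the path at ωB97M-V/def2-TZVP//B3LYP-D3(BJ)/def2-SVP in the gas phase that comes to -38.9 kcal/mol. And how high is the pass on the way to that product? The climb comes out as a barrier in electronic energy above the minimum at the reactant end of the path at ωB97M-V/def2-TZVP//B3LYP-D3(BJ)/def2-SVP in the gas phase that comes to 9.8 kcal/mol. The blind forecast of 28.0 kcal/mol for the barrier in electronic energy above the minimum at the reactant end of the path at ωB97M-V/def2-TZVP//B3LYP-D3(BJ)/def2-SVP in the gas phase was 18.2 kcal/mol too high.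

A height alone leaves the geometry open, so how far does each bond stretch on the way up? The optimised structures have C5-N2 at 1.52 Å at the reactant end of the path and C5-N2 at 1.80 Å at the transition state. The forecast of 2.10 Å for C5-N2 was 0.30 Å too long. Now the other side of the bridge. Here the path runs from N4-C6 at 1.51 Å at the reactant end of the path to N4-C6 at 1.83 Å at the transition state. The forecast of 1.95 Å for N4-C6 was 0.12 Å too long, which counts as a hit.

A distance still leaves open how much bonding has gone, and that needs a measure of its own. The bond orders are of Wiberg's kind, in the IAO basis and the charges are IAO charges, at B3LYP-D3(BJ)/def2-SVP. The two breaking bonds appear as C5-N2 with a bond order of 0.58 at the transition state and N4-C6 with a bond order of 0.58. The ring itself carries C5-N3 with a bond order of 1.24, C6-C7 with a bond order of 1.24 and C7-N3 with a bond order of 1.60. The departing pair of nitrogens carries N2-N4 with a bond order of 2.33.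

Does the path fall into parts, and does either bond go its own way? The path runs in one stage, and along the path N4-C6 and C5-N2 change together. At the transition state, N4-C6 and C5-N2 are about equally far along. How far along does that put each of them? C5-N2 has made 36% of its change in bond order at the transition state, and N4-C6 has made 38% of its change in bond order. On average the two breaking bonds stand at 37% of their change in bond order. The blind forecast that the transition state would be early holds: the saddle point is early.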